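A student asks: when this protonated ketone with its two alkene arms closes a ring, where along the path is the transition state, and how high is the barrier?

Good question, and the place to begin is the drawing, so let us read it slowly. The reaction as drawn is `[OH+]=C(/[CH:6]=[CH:1]/Cl)/[CH:7]=[CH:4]/C(F)(F)F>>OC1=[CH:7][C@@H:4](C(F)(F)F)[C@H:1](Cl)[CH+:6]1`. On the left, a central carbon carries the oxygen, and that oxygen bears one hydrogen and the positive charge. Two alkene arms hang from the central carbon. In one arm, C6 is attached to the central carbon and is double-bonded to C1, and C1 carries the chlorine. In the other arm, C7 is attached to the central carbon and is double-bonded to C4, and C4 carries the trifluoromethyl group. So C1 and C4 are the outer ends of the two arms, and each of them holds one hydrogen and one substituent.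

Now the right side of the arrow. The molecule there holds a five-membered ring. Its atoms are the central carbon, C6, C1, C4 and C7. The oxygen is now a hydroxyl group on the central carbon, that carbon is double-bonded to C7, and the positive charge is drawn on C6.

When we speak of bonds below, the bond orders are of Wiberg's kind, in the IAO basis. One new bond forms, C1-C4. C1-C6 drops to a single bond, and so does C7-C4. As drawn, from left to right, this step is a Nazarov cyclisation.

Now we can walk along the path, and for every energy on the way, energies are given in electronic energy at B3LYP-D3(BJ)/def2-SVP in the gas phase, unless something else is named, and a barrier is counted from the minimum at the reactant end of the path. The bond to watch is the new one. How far apart do C1 and C4 stand on the way up? In the calculation, at 50% of the stretch of the path in which the bonds change the electronic energy at B3LYP-D3(BJ)/def2-SVP in the gas phase is 19.7 kcal/mol above the minimum at the reactant end of the path, with C1-C4 at 2.29 Å (bond order 0.21).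

Where does the transition state lie? The transition state comes at 65% of the stretch of the path in which the bonds change.

How high is it? The climb comes out as a barrier of 22.5 kcal/mol in electronic energy above the minimum at the reactant end of the path at B3LYP-D3(BJ)/def2-SVP in the gas phase. Beside it stands a barrier of 21.2 kcal/mol in electronic energy above the minimum at the reactant end of the path at ωB97M-V/def2-TZVP//B3LYP-D3(BJ)/def2-SVP in the gas phase.

How far has the bond change come at that saddle point? Judged by how far the bond change has come at the transition state, 48% (under 40% early, over 60% late), the transition state is central; the per cent of the stretch says where it lies on the way, which is another measure.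

And where on the stretch does the new bond reach its midpoint of change? C1-C4 is half changed at 66% of the stretch of the path in which the bonds change. Along the path the bonds change in one stage.

Then C1-C4 once more: at 74% of the stretch of the path in which the bonds change the electronic energy at B3LYP-D3(BJ)/def2-SVP in the gas phase is 20.4 kcal/mol above the minimum at the reactant end of the path, with C1-C4 at 1.84 Å (bond order 0.67). At 74% of that stretch the path is not yet at its end: the energy there lies 11.9 kcal/mol above the minimum at the product end of the path. The step has a reaction energy in electronic energy between the minima at the two ends of the path at B3LYP-D3(BJ)/def2-SVP in the gas phase that comes to 8.5 kcal/mol.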